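Let us begin with what the forecaster had on the board: the two structures, the bonds that change, the level, the medium and the question asked. It had no number from the calculation, so no energy, no distance and no charge. We put the same drawing up here and read it from left to right: `C[C:6](C)=[C:4]=O.CC(C)C=[C:1]=[O:5]>>CC(C)/C=[C:1]1/[C:6](C)(C)[C:4](=O)[O:5]1`

The step drawn here, read from left to right, is a [2+2] cycloaddition of two ketenes to a 4-alkylidene beta-lactone (the diketene type). Partner A is `C[C:6](C)=[C:4]=O`, which bears C4 and C6, and partner B is `CC(C)C=[C:1]=[O:5]`, which bears C1 and O5.

Let us walk around the drawing. In partner A, C6 carries two methyl groups and is double-bonded to C4, and C4 also carries an oxygen. In partner B, C1 is double-bonded to O5 on one side and to the carbon bearing the isopropyl group on the other. On the right of the arrow, C6 is joined to C1 and C4 is joined to O5. C6-C4 drops to a single bond, and C1-O5 drops to a single bond. The product as drawn holds a four-membered ring. C1 keeps its double bond to the carbon with the isopropyl group, and C4 keeps its carbonyl oxygen.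

Now the forecaster's reasoning. The forecaster reasoned that O5 would attack the central carbon C4 early and that C6-C1 would close much later. The forecaster pictured a transition state with the carbon-oxygen bond well advanced and the carbon-carbon bond only beginning to form. It argued that the two methyl groups on C6 would push the C6-C1 distance out to a long value. It expected C4-O5 to be already much of the way toward its final length. The forecaster reasoned that a bimolecular step would lose much entropy, and it expected a free-energy barrier well above the electronic one. The forecaster concluded that the transition state would be early overall because the ring would still be open there.

Now we go to the calculation and take the geometry, starting with C6-C1. The computed path ends with a C6-C1 distance of 1.52 Å at the product end of the path, and its saddle point has a C6-C1 distance of 1.67 Å at the transition state. The forecast of 2.45 Å for C6-C1 came out 0.78 Å too long. On the carbon-oxygen side, the optimised structures give a C4-O5 distance of 1.39 Å at the product end of the path and a C4-O5 distance of 2.45 Å at the transition state. The forecast of 1.85 Å for C4-O5 came out 0.60 Å too short.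

With the lengths on the board, we turn to the bonding. By bond order is meant the Wiberg bond order in the IAO basis, by charge the IAO charge, at B3LYP-D3(BJ)/def2-SVP. At the saddle point the two new bonds stand at a C6-C1 bond order of 0.69 at the transition state and a C4-O5 bond order of 0.13. C6-C1 has made 71% of its change in bond order, and C4-O5 has made 12% of its change in bond order. The two forming bonds have made 42% of their change in bond order on average, and the calculation assigns a synchronicity of 0.30 at the transition state. The blind forecast that the transition state would be early does not hold: this is a central transition state.

The two bonds drawn double on the left deserve a look as well, and at the saddle point they have a C6-C4 bond order of 1.16 at the transition state and a C1-O5 bond order of 1.44. As for the sequence, along the path C6-C1 changes before C4-O5, and along the path the bonds change in one stage. The blind forecast that C4-O5 would form ahead of C6-C1 does not hold. The motion across the saddle point is a single imaginary frequency of 268i cm-1. C6-C1 makes up 27% of the stretching of the two forming bonds in the imaginary mode, and C4-O5 makes up 73% of the stretching of the two forming bonds in the imaginary mode.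

Charges come next, in pairs. On the oxygen we write down a charge of -0.29 e on O5 at the reactant end of the path and a charge of -0.56 e on O5 at the transition state. The pair for the carbon bearing the two methyl groups is a charge of -0.18 e on C6 at the reactant end of the path and a charge of -0.04 e on C6 at the transition state.

The separate partners offer two orbital gaps to compare. The gap from the HOMO of partner B to the LUMO of partner A at B3LYP-D3(BJ)/def2-SVP, 5.4 eV, is larger than the gap from the HOMO of partner A to the LUMO of partner B at B3LYP-D3(BJ)/def2-SVP, 4.9 eV.

Now to the energies. Energies are given in free energy (low modes after Grimme, 1 atm) at ωB97M-V/def2-TZVP//B3LYP-D3(BJ)/def2-SVP in the gas phase, unless something else is named, and a barrier is counted from the separated molecules. Bending each partner into its transition-state shape has a price, and the electronic distortion energy of partner B at B3LYP-D3(BJ)/def2-SVP in the gas phase, 31.6 kcal/mol, is larger than that of partner A, 15.4 kcal/mol. The 15.4 kcal/mol of electronic energy to distort partner A, the 31.6 kcal/mol of electronic energy to distort partner B and the electronic interaction energy of -31.5 kcal/mol between them add up to the barrier of 15.5 kcal/mol in electronic energy above the separated molecules at B3LYP-D3(BJ)/def2-SVP in the gas phase. Across the step as drawn, the calculation has a -17.0 kcal/mol reaction energy in free energy (low modes after Grimme, 1 atm) between the separate, relaxed molecules of the two sides at ωB97M-V/def2-TZVP//B3LYP-D3(BJ)/def2-SVP in the gas phase. The height of the saddle point comes out as a barrier of 30.9 kcal/mol in free energy (low modes after Grimme, 1 atm) above the separated molecules at ωB97M-V/def2-TZVP//B3LYP-D3(BJ)/def2-SVP in the gas phase. The blind forecast of 32.0 kcal/mol for the barrier in free energy (low modes after Grimme, 1 atm) above the separated molecules at ωB97M-V/def2-TZVP//B3LYP-D3(BJ)/def2-SVP in the gas phase came out 1.1 kcal/mol too high, which counts as a hit.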